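Which bonds change between the labelled atoms in `C[C:2](=[O:4])[CH:6]=[C:9]=[O:5].c1csc([C:8]#[CH:10])c1>>C[c:2]1[o:4][cH:10][c:8](-c2cccs2)[c:9](=[O:5])[cH:6]1`, and how high is the barrier of this step?

In `C[C:2](=[O:4])[CH:6]=[C:9]=[O:5]`, C2 is a ketone carbon: it bears a methyl group and the carbonyl oxygen O4, and a single bond joins it to C6. C6 bears one hydrogen and is double-bonded to C9, the ketene carbon, which in turn is double-bonded to O5. In `[CH:10]#[C:8]c1cccs1`, the triple bond C10-C8 stands at the end of the molecule: C10 bears one hydrogen, and C8 bears a thiophene ring, attached through the ring carbon next to sulfur.

As drawn, from left to right, this step is a [4+2] cycloaddition of an alpha-oxoketene with an alkyne to a 4H-pyran-4-one.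

The alpha-oxoketene supplies the chain O4, C2, C6, C9, with O4 and C9 as its two ends. The alkyne supplies C8 and C10, which makes six atoms in all. Two bonds form, and each of them joins the two molecules. O4-C10 forms between the ketone oxygen and the hydrogen-bearing end of the alkyne. C9-C8 forms between the ketene carbon and the alkyne carbon that bears the thiophene ring. No bond breaks in the drawing. Along the chain, O4-C2 drops to a single bond, C2-C6 rises to a double bond and C6-C9 drops to a single bond, while C10-C8 drops to a double bond. The methyl group, the thiophene ring and both hydrogens stay on the atoms that bear them in the reactants, and O5 is drawn as a carbonyl oxygen on C9 on both sides.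

The product holds a new six-membered ring of five carbons and one oxygen. O4 is now the ring oxygen between C2 and C10, and C9 is now a ring carbonyl carbon between C6 and C8.

B3LYP-D3(BJ)/def2-SVP, gas phase, for energies, geometries and harmonic frequencies alike; in this class two molecules meet at the saddle point, and both barriers count from the separated molecules.

Vibrations keep half a quantum each even at absolute zero: the zero-point energy; its change on the way to the saddle point goes into the barrier.

This reaction's barrier: 17.9 kcal/mol in electronic energy, 18.9 kcal/mol with zero-point energy; the correction is +1.0 kcal/mol.

In the 239 reactions counted for this class the median correction is +1.0 kcal/mol, four in five from +0.7 kcal/mol to +1.3 kcal/mol.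

What to try on a further reaction of the class: add 1.0 kcal/mol, allow a margin of 0.3 kcal/mol; at least four cases in five stayed inside that.

17.9 kcal/mol plus 1.0 kcal/mol makes 18.9 kcal/mol; computed: 18.9 kcal/mol; the gap, 0.0 kcal/mol, lies inside the margin.

How often such an estimate holds was counted on some computed cases of the class; for further cases it may hold less often.

B3LYP-D3(BJ)/def2-SVP puts this step's electronic barrier too low: on the same geometries ωB97M-V/def2-TZVP gives 25.9 kcal/mol.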